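Notes for later. Reactant end of the path, with every bond still as drawn on the left of the reaction: `[BH3-:5][NH3+:9].COC[C:8](c1ccccc1)=[O:7]>>[BH2:5][NH2:9].COC[C@@H:8](c1ccccc1)[OH:7]`.

The step drawn here, read from left to right, is a transfer of two hydrogens from an amine borane to a carbonyl group.

Reading the left side: two molecules. In the amine borane, B5 and N9 are bonded to each other. B5 carries H5 and two further hydrogens, N9 carries H9 and two further hydrogens, and the formal charges are minus on boron and plus on nitrogen. In the other partner, C8 is the carbonyl carbon: it is double-bonded to O7, and it also carries a phenyl ring and a methoxymethyl arm. There is no hydrogen on C8 yet.

Reading the right side: C8 carries the former H5, O7 carries the former H9, and C8 is now a stereocentre with four different groups on it. So four drawn bonds are in play: H9-O7 and H5-C8 form, H9-N9 and B5-H5 break. C8-O7 drops to a single bond.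

Two conventions for everything below. Charges are IAO charges and bond orders are Wiberg bond orders in the IAO basis. Barriers are counted from the complex of the two partners; unless something else is named they are given in electronic energy, in the gas phase, at B3LYP-D3(BJ)/def2-SVP.

The atoms to watch are H9 and H5, each with an old partner and a new one: N9 and O7 for H9, B5 and C8 for H5. At 2% of the stretch of the path in which the bonds change the electronic energy at B3LYP-D3(BJ)/def2-SVP in the gas phase is 8.3 kcal/mol above the complex of the two partners, with H9-O7 at 1.67 Å (bond order 0.10), H5-C8 at 2.00 Å (0.07), H9-N9 at 1.04 Å (0.80), B5-H5 at 1.22 Å (0.89).

Where does the transition state lie on this stretch? The transition state comes at 36% of the stretch of the path in which the bonds change. The climb to it comes out as a 13.7 kcal/mol barrier in electronic energy above the complex of the two partners at B3LYP-D3(BJ)/def2-SVP in the gas phase. Beside it stands a 16.9 kcal/mol barrier in electronic energy above the complex of the two partners at ωB97M-V/def2-TZVP//B3LYP-D3(BJ)/def2-SVP in the gas phase. How far have the bonds come there? Judged by how far the bond changes have come at the transition state, 37% on average (under 40% early, over 60% late), the transition state is early; the per cent of the stretch says where it lies on the way, which is another measure.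

Take the two bonds that break, H9-N9 and B5-H5. Which of them has come further at the transition state? At the transition state, B5-H5 is further along than H9-N9.

Now the two bonds of H9. Do H9-O7 and H9-N9 change together or one after the other? Along the path H9-O7 and H9-N9 change together. Of these two, H9-O7 reaches half of its change at 42% of the stretch of the path in which the bonds change, and H9-N9 reaches half of its change at 42% of that stretch. On the side of H5, H5-C8 reaches half of its change at 39% of that stretch, and B5-H5 reaches half of its change at 38% of that stretch. Along the path the bonds change in one stage.

Next, back to H9-N9 and B5-H5, the two bonds that break. At 75% of the stretch of the path in which the bonds change the electronic energy at B3LYP-D3(BJ)/def2-SVP in the gas phase is 3.3 kcal/mol below the complex of the two partners, with H9-O7 at 0.98 Å (bond order 0.77), H5-C8 at 1.12 Å (0.81), H9-N9 at 1.81 Å (0.10), B5-H5 at 1.73 Å (0.11). At 75% of that stretch the path is not yet at its end: the energy there lies 10.0 kcal/mol above the minimum at the product end of the path. The whole step comes to a -13.3 kcal/mol reaction energy in electronic energy between the minima at the two ends of the path at B3LYP-D3(BJ)/def2-SVP in the gas phase.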